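Start with the groups. Here is the step as drawn: `COC[C:8]1=[CH:5][C:6](=O)[C@@H:3]1Cl>>COC/[C:8]([CH:5]=[C:6]=O)=[CH:3]/Cl`. On the left I count a four-membered ring. C6 carries the carbonyl oxygen. C3 is bonded to C6 and carries the chlorine and one hydrogen. C3 is the only saturated ring carbon. C8 carries the methoxymethyl group, and C5 carries one hydrogen. C8 and C5 share the ring double bond. C3 closes the ring through its bond to C8.

Now the right side. The ring is gone. The chlorine stays on C3, the methoxymethyl group stays on C8, and the oxygen stays on C6. C3 is now double-bonded to C8. C6 now stands between C5 and the oxygen, with a double bond to each.

I write the changes down. C6-C3 breaks. C8-C3 rises to a double bond. C5-C8 drops to a single bond. C6-C5 rises to a double bond.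

The step drawn here, read from left to right, is an electrocyclic ring opening of a cyclobutenone to a vinylketene.

What should I look for before any energy comes in? The forecaster reasoned that no intermediate or hidden second event should appear. It concluded that one conrotatory motion should carry the ring through a single transition state in one stage. The forecaster assumed that the lone pairs of the chlorine would favour outward rotation at C3. It inferred from the drawn product that the chlorine would have to swing inward. The forecaster concluded that this inward swing should push the barrier above that of an opening with outward rotation. The forecaster thought the methoxymethyl group on C8 would matter only slightly. The forecaster judged that the two ends of the step would lie close in energy, and that the transition state would therefore be central.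

I commit to one bond. I watch C6-C3. It is the one that breaks.

I need energies for that: energies are given in electronic energy at B3LYP-D3(BJ)/def2-SVP in the gas phase, unless something else is named, and a barrier is counted from the minimum at the reactant end of the path. For the bonds I need a measure as well: by bond order is meant the Wiberg bond order in the IAO basis, by charge the IAO charge.

Now I go up the path. On the climb I look at the length of C6-C3 and at its bond order. 25% into the stretch of the path in which the bonds change, the electronic energy at B3LYP-D3(BJ)/def2-SVP in the gas phase stands at 22.2 kcal/mol above the minimum at the reactant end of the path; C6-C3 is 1.87 Å long (bond order 0.70).

Where is the top of the climb? The transition state comes at 56% of the stretch of the path in which the bonds change. I stop there and inspect the same bond. 56% into the stretch of the path in which the bonds change, the electronic energy at B3LYP-D3(BJ)/def2-SVP in the gas phase stands at 31.5 kcal/mol above the minimum at the reactant end of the path; C6-C3 is 2.15 Å long (bond order 0.39).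

How high is that top? The climb comes out as a barrier in electronic energy above the minimum at the reactant end of the path at B3LYP-D3(BJ)/def2-SVP in the gas phase that comes to 31.5 kcal/mol. Right beside it I put a barrier in electronic energy above the minimum at the reactant end of the path at ωB97M-V/def2-TZVP//B3LYP-D3(BJ)/def2-SVP in the gas phase that comes to 34.2 kcal/mol. The blind forecast of 33.0 kcal/mol for the barrier in electronic energy above the minimum at the reactant end of the path at B3LYP-D3(BJ)/def2-SVP in the gas phase was 1.5 kcal/mol too high, which counts as a hit.

Next, the place of the saddle point on the path: the blind forecast that the transition state would be central holds: judged by how far the bond changes have come, the transition state is central. Now the breaking bond on its own: C6-C3 reaches half of its change at 48% of the stretch of the path in which the bonds change. The blind forecast that the path would run in one stage holds: along the path the bonds change in one stage.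

I go past the top and inspect C6-C3 once more. 94% into the stretch of the path in which the bonds change, the electronic energy at B3LYP-D3(BJ)/def2-SVP in the gas phase stands at 21.1 kcal/mol above the minimum at the reactant end of the path; C6-C3 is 2.49 Å long (bond order 0.12). The point at 94% of that stretch is not the path's end: its energy stands 27.9 kcal/mol above the minimum at the product end of the path. The calculation gives a reaction energy of -6.8 kcal/mol in electronic energy between the minima at the two ends of the path at B3LYP-D3(BJ)/def2-SVP in the gas phase. At this level the step is more downhill than the forecaster expected when it put the two ends close in energy.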